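Look first at what is drawn. In `C/[N+:5]([CH2-:4])=[CH:2]/C` the nitrogen N5 carries a methyl group and is bonded to two carbons: C2 bears a methyl group of its own, and C4 is a bare methylene end. In `c1cncc(C[C:9]#[CH:8])c1` the alkyne has two ends as well: C8 is terminal and carries only hydrogen, and C9 carries the pyridylmethyl arm. Each partner offers one substituted carbon and one unsubstituted carbon.

What can these two do? C2 and C4 must each find an alkyne carbon, and there are two ways to pair them. On the path named substituted carbon at unsubstituted carbon, C2-C8 and C4-C9 form: `C/[N+:5]([CH2-:4])=[CH:2]/C.c1cncc(C[C:9]#[CH:8])c1>>C[N:5]1[CH2:4][C:9](Cc2cccnc2)=[CH:8][C@@H:2]1C`. On the path named substituted carbon at substituted carbon, C2-C9 and C4-C8 form: `C/[N+:5]([CH2-:4])=[CH:2]/C.c1cncc(C[C:9]#[CH:8])c1>>C[N:5]1[CH2:4][CH:8]=[C:9](Cc2cccnc2)[C@H:2]1C`. Either way two bonds form, C2-N5 drops from a double to a single bond, and the product is a five-membered ring holding N5, with a double bond between C8 and C9.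

Which pairing would you bet on from the structures alone? The forecaster reasoned that the methyl group on C2 would concentrate the filled orbital of that partner on C2, which is probably mistaken, as a methyl group there tends to shift that orbital towards C4. It reasoned that the arm on C9 would leave the empty orbital of the alkyne larger on C8. The forecaster judged that this electronic match would pair C2 with C8 and C4 with C9. The forecaster argued that the rival pairing would bring two substituted centres together in one forming bond. It thought that the other pairing would give each forming bond one substituted and one bare carbon. The forecaster expected that the substituted carbon at unsubstituted carbon path would have the lower barrier.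

What follows is electronic energy at ωB97M-V/def2-TZVP on geometries from B3LYP-D3(BJ)/def2-SVP in the gas phase, with each barrier counted from the separated molecules, wherever nothing else is named. On the barriers, the blind forecast that the substituted carbon at unsubstituted carbon path would have the lower barrier does not hold: the barrier in electronic energy above the separated molecules at ωB97M-V/def2-TZVP//B3LYP-D3(BJ)/def2-SVP in the gas phase on the substituted carbon at unsubstituted carbon path, 0.1 kcal/mol, and that on the substituted carbon at substituted carbon path, -0.6 kcal/mol, are about the same.

Now follow each path to its saddle point. On both, the reacting atoms form a ring of five atoms. How long are the new bonds there? One pairing shows lengths of 2.48 Å for C2-C8 and 2.50 Å for C4-C9 at the transition state of the substituted carbon at unsubstituted carbon path, and the other shows lengths of 2.49 Å for C2-C9 and 2.48 Å for C4-C8 at the transition state of the substituted carbon at substituted carbon path. Charges are IAO charges and bond orders are Wiberg bond orders in the IAO basis, at B3LYP-D3(BJ)/def2-SVP. With that settled, how far have the bonds come? At the transition state of the substituted carbon at unsubstituted carbon path, C2-C8 and C4-C9 are about equally far along, and C4-C8 and C2-C9 are about equally far along at the transition state of the substituted carbon at substituted carbon path. The transition state is early in both paths.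

What about the charges? The two paths are about the same in the charge on C2 and the charge on C4, all at the transition state. Turn to the alkyne carbons. The path joining C2 to C8 carries a charge of -0.27 e on C8 at the transition state of the substituted carbon at unsubstituted carbon path and a charge of -0.07 e on C9. The path joining C2 to C9 carries a charge of -0.27 e on C8 at the transition state of the substituted carbon at substituted carbon path and a charge of -0.08 e on C9.

Now set the two barriers side by side. The barrier in electronic energy above the separated molecules at ωB97M-V/def2-TZVP//B3LYP-D3(BJ)/def2-SVP in the gas phase of the substituted carbon at substituted carbon path and that of the substituted carbon at unsubstituted carbon path lie 0.7 kcal/mol apart, which counts as about the same. The substituted carbon at substituted carbon path and the substituted carbon at unsubstituted carbon path lie too close to name a winner.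

And the two ring products, `C[C@H]1C=C(Cc2cccnc2)CN1C` and `C[C@@H]1C(Cc2cccnc2)=CCN1C`, what do they release? The reaction energy in electronic energy between the separate, relaxed molecules of the two sides at ωB97M-V/def2-TZVP//B3LYP-D3(BJ)/def2-SVP in the gas phase on the substituted carbon at unsubstituted carbon path, -87.1 kcal/mol, and that on the substituted carbon at substituted carbon path, -87.5 kcal/mol, are about the same.

And the barriers on the geometry's own footing? The barrier in electronic energy above the separated molecules at B3LYP-D3(BJ)/def2-SVP in the gas phase on the substituted carbon at unsubstituted carbon path, -2.8 kcal/mol, and that on the substituted carbon at substituted carbon path, -3.6 kcal/mol, are about the same.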